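The forecaster's attention went at once to the aldehyde carbonyl group in `[CH2:8]=[CH:9][CH:1]=[CH2:5].CN(C)C(=O)C[CH:6]=[O:2]>>CN(C)C(=O)C[C@@H:6]1[CH2:8][CH:9]=[CH:1][CH2:5][O:2]1`. As drawn, from left to right, this step is a hetero-Diels-Alder reaction of a diene with a heterodienophile. Partner A is `[CH2:8]=[CH:9][CH:1]=[CH2:5]`, which bears C1, C5, C8 and C9, and partner B is `CN(C)C(=O)C[CH:6]=[O:2]`, which bears O2 and C6. Two bonds form: C8-C6 and C5-O2. The ends of the four-carbon chain thus attach to the two atoms of the carbonyl group, and a six-membered ring of O2, C6, C8, C9, C1 and C5 closes. In the drawn product, C9-C1 rises to a double bond. C8-C9 and C1-C5 each drop to a single bond, and C6-O2 drops to a single bond as well. C6 keeps its side chain, a methylene link to the dimethylamide group.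

The forecaster reasoned that a carbonyl was a polarized dienophile with its carbon as the electrophilic end. It reasoned that the amide group two bonds away from C6 would make that carbon somewhat more electron poor still. The forecaster expected C8-C6 to be considerably more developed than C5-O2 at the transition state. The forecaster thought the oxygen end a poor partner for bond making at long range, so C5-O2 should stay long. It guessed a value for each of the two distances, and it guessed the carbon-oxygen distance to be the longer. The forecaster judged that the transition state would be central, because the carbon-carbon bond would already be advanced and the diene would already be pyramidalizing. For the energy, the forecaster reasoned that an aldehyde carbonyl was a weak dienophile in the absence of a Lewis acid. It expected the loss of conjugation and the distortion of both partners to cost energy. It guessed a single figure for the barrier from these costs.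

The calculation can now speak to these items one at a time, beginning with the geometry. The path runs in one stage. The saddle point belongs to the endo approach, with the reacting atoms in a ring of six.

The carbon-carbon bond comes up for inspection now. The computed path ends with a C8-C6 distance of 1.53 Å at the product end of the path, and its saddle point has a C8-C6 distance of 2.02 Å at the transition state. The forecast of 2.05 Å for C8-C6 turned out 0.03 Å too long, which counts as a hit.

The carbon-oxygen bond is the next distance to examine. Here the product has a C5-O2 distance of 1.41 Å at the product end of the path, and the optimised saddle point has a C5-O2 distance of 2.05 Å at the transition state. The forecast of 2.25 Å for C5-O2 turned out 0.20 Å too long.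

Distances give one view of the saddle point, and electronic structure gives another. For that second view, the bond orders are of Wiberg's kind, in the IAO basis and the charges are IAO charges, at B3LYP-D3(BJ)/def2-SVP. The two forming bonds show C8-C6 with a bond order of 0.48 at the transition state and C5-O2 with a bond order of 0.35. On average the two forming bonds stand at 42% of their change in bond order. The blind forecast that the transition state would be central holds: the saddle point is central.

The remaining bonds of the ring can be read at the same point of the path. The four-carbon chain carries C9-C1 with a bond order of 1.42 at the transition state, C8-C9 with a bond order of 1.40 and C1-C5 with a bond order of 1.49, and the carbonyl group carries C6-O2 with a bond order of 1.42.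

Charge also passes between the molecules at this point: partner A has given up 0.21 e of charge at the transition state, and partner B has taken up 0.21 e of charge at the transition state. Turning to the frontier orbitals, the gap from the HOMO of partner B to the LUMO of partner A at B3LYP-D3(BJ)/def2-SVP, 5.8 eV, is larger than the gap from the HOMO of partner A to the LUMO of partner B at B3LYP-D3(BJ)/def2-SVP, 5.2 eV.

Energies enter with the cost of reshaping the two molecules. Unless the sentence names something else, read every energy as electronic energy at B3LYP-D3(BJ)/def2-TZVP on geometries from B3LYP-D3(BJ)/def2-SVP in the gas phase and every barrier as measured from the separated molecules. On that cost, the electronic distortion energy of partner B at B3LYP-D3(BJ)/def2-SVP in the gas phase, 14.3 kcal/mol, is smaller than that of partner A, 26.3 kcal/mol. Against it stands an electronic interaction energy of -20.9 kcal/mol between the two distorted partners at the transition state at B3LYP-D3(BJ)/def2-SVP in the gas phase. The 26.3 kcal/mol of electronic energy to distort partner A, the 14.3 kcal/mol of electronic energy to distort partner B and the electronic interaction energy of -20.9 kcal/mol between them add up to the barrier of 19.7 kcal/mol in electronic energy above the separated molecules at B3LYP-D3(BJ)/def2-SVP in the gas phase.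

For the step as a whole, the calculation arrives at a reaction energy that comes to -20.5 kcal/mol in electronic energy between the separate, relaxed molecules of the two sides at B3LYP-D3(BJ)/def2-TZVP//B3LYP-D3(BJ)/def2-SVP in the gas phase.

The barrier itself remains. One set of structures, the saddle point and the minima on both sides as optimised at B3LYP-D3(BJ)/def2-SVP, gives a barrier in electronic energy above the separated molecules in the gas phase of 19.7 kcal/mol at B3LYP-D3(BJ)/def2-SVP, 26.4 kcal/mol at B3LYP/6-31G(d), 18.8 kcal/mol at B3LYP-D3(BJ)/6-31G(d), 21.4 kcal/mol at M06-2X/6-31G(d) and 23.5 kcal/mol at B3LYP-D3(BJ)/def2-TZVP. The blind forecast of 23.0 kcal/mol for the barrier in electronic energy above the separated molecules at B3LYP-D3(BJ)/def2-TZVP//B3LYP-D3(BJ)/def2-SVP in the gas phase turned out 0.5 kcal/mol too low, which counts as a hit. With the geometries unchanged, a better level, ωB97M-V/def2-TZVP, gives this step a barrier of 25.0 kcal/mol and a reaction energy of -28.2 kcal/mol.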